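The only substituent on the reacting atoms of `c1coc([C:2]([O:7][CH2:4][CH:8]=[CH2:5])=[CH2:1])n1` is an oxazole ring, attached to C2 through the ring carbon that stands between the ring oxygen and the ring nitrogen. This heterocycle is a ring of five atoms: one oxygen, one nitrogen and three carbons, two of which bear hydrogen. Besides the ring, C2 carries O7 and a double bond to C1, a bare methylene end. O7 links C2 to C4, a methylene carbon. C4 is bonded to C8, a carbon with one hydrogen, and C8 carries a double bond to C5, a second bare methylene end. No other group stands on C1, C4, C5 or C8.

In the reaction, the new carbon-carbon bond C1-C5 forms between the two methylene ends, and O7-C4 breaks in the same step. C2-O7 rises to a double bond, as does C4-C8, while C1-C2 and C8-C5 each drop to a single bond. At the transition state the reacting atoms form a ring of six atoms with the shape of a boat.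

The product is `c1coc([C:2](=[O:7])[CH2:1][CH2:5][CH:8]=[CH2:4])n1`, a ketone. C2 is its carbonyl carbon, with O7 as the carbonyl oxygen, and the oxazole ring stays attached to C2, so the ring is now bonded directly to the carbonyl group. C1 is a methylene group between C2 and C5, C5 is a methylene group bonded to C8, and C8 carries a double bond to C4, now the bare methylene end of the chain. The three-carbon unit thus ends up attached through the end opposite to the one that held it in the reactant.

45 reactions that we have computed ourselves make up a card of this reaction's class: each, as drawn, a Claisen-type [3,3]-sigmatropic rearrangement of an allyl vinyl or allyl aryl ether, sulfide or amine, each with a path that joins its two ends; all of them are computed here along the path that passes through a boat-shaped saddle point, and start from an allyl vinyl ether with at most one group, at position 2. The level is ωB97M-V/def2-TZVP//B3LYP-D3(BJ)/def2-SVP in the gas phase, the energies are electronic, and a barrier counts from the minimum at the reactant end of the path. The card's median barrier is 33.2 kcal/mol, and eight of ten of its barriers lie between 26.7 kcal/mol and 35.8 kcal/mol. With each member left out in turn, the median of the others misses its barrier by 2.0 kcal/mol on the mean and comes within two kcal/mol for 62% of them. For this reaction the estimate, the median of the other members, is 33.2 kcal/mol. The barrier from the calculation itself is 32.9 kcal/mol. This barrier lies inside the span in which eight of ten of the card's barriers lie. The estimate came out 0.3 kcal/mol too high, a miss smaller than the card's mean error of 2.0 kcal/mol. At the saddle point, for C1-C5 eight of ten of the card's reactions have 2.39 Å to 2.53 Å, the card estimates 2.40 Å, and the calculation gives 2.40 Å; for O7-C4 eight of ten of the card's reactions have 1.92 Å to 1.97 Å, the card estimates 1.94 Å, and the calculation gives 1.95 Å. By how far its bonds have changed, this is a central transition state.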